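`[CH2:2](c1ncccc1)[n:4]1nn[n:5][c:7]1-[c:6]1[c:9]([Cl:8])c(cc[cH:3]1)Cl`

A: This molecule holds a six-membered benzene ring with chlorine atoms on neighbouring carbons and a five-membered tetrazole ring, joined directly by the bond C7-C6, while a pyridine ring hangs from N4 through a methylene carbon. `[CH2:2](c1ncccc1)[n:4]1nn[n:5][c:7]1-[c:6]1[c:9]([Cl:8])c(cc[cH:3]1)Cl`

B: The moving part is the bond C7-C6. No bond forms or breaks: this is a turn about the bond linking two aromatic rings, through the flat form.

A: Of the four atoms beside the axis, N4 bears a methylene carbon, N5 is bare, C9 bears a chlorine and C3 bears a hydrogen.

B: The neural network potential OrbMol v2 supplied energies and structures. A forecast came first, made from the drawing and the motion alone.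

A: The forecaster saw crowding on both sides of the moving bond, with the pyridylmethyl group on N4 and Cl8 on C9, and judged that the neighbouring chlorine buttressed Cl8 and kept it from bending away. The forecaster reasoned that these contacts would push the rings far from coplanar at the start, and that conjugation between them was too weak to hold them flat. The forecaster took the flat form in this passage as the easier of the two planar arrangements, with the large groups kept apart, yet still saw a double penalty in it. The methylene on N4 was thought to press against H3, while Cl8 lay against the lone pair of N5 and added electrostatic repulsion to the contact. The forecaster allowed that the wide exterior angles of the five-membered ring, in-plane bending and some recovered conjugation relieved part of this. The barrier was therefore judged moderate, well below that of a truly hindered biaryl but clearly above that of an unsubstituted phenyl tetrazole.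

B: The twist of one ring against the other goes from about 65° at the outset to 1° at the top and to about 70° at the finish. The forecast of 65° for the twist at the start met the computed value.

A: Which atoms meet at the top?

B: At the top N4 faces C3 and N5 faces C9. At the top, where N4 meets C3, H2···H3 is down to 1.95 Å. At the top, where N5 meets C9, N5···Cl8 is down to 2.86 Å. The torsion angle N4-C7-C6-C9 measures -179° at the top.

A: What happens to the geometry around the moving bond?

B: The angle N5-C7-C6 is 127° at the outset, 126° at the top and 129° at the finish. C7-C6 goes from 1.47 Å at the outset to 1.48 Å at the top and to 1.47 Å at the finish.

A: And the energy?

B: Counting starts at the starting form, with gas-phase electronic energy. The turn takes a climb of 8.3 kcal/mol to the saddle point. The barrier comes from a single starting conformer.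

A: The guess of 8.0 kcal/mol for the barrier lay 0.3 kcal/mol too low. The potential imitates ωB97M-V/def2-TZVPD. How do the two ends compare?

B: The end minus the start is 0.5 kcal/mol, too little to call one the lower. Only this passage was computed, not the one that brings N4 past C9.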